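Take `C#CC(C)(O)C[CH2:7][N+:9]#[C-:3]>>C#CC(C)(O)C[CH2:7][C:3]#[N:9]`: how high is its barrier in two kinds of calculation, and what can I carry over to a next step of the same sort?

Start with the bonds that have to be made and broken: C7-C3 forms and C7-N9 breaks. A carbon-carbon bond forms and a carbon-nitrogen bond breaks: this pattern the step shares with the other members of its class, steps that start from one molecule, all from a public data set, all recomputed alike. Membership goes by the changing bonds and by which of them share an atom, not by what else the molecule bears; the largest member has 10 non-hydrogen atoms.

Now look at the structures. The reactant is an open-chain isocyanide. Its reacting end is a methylene group, C7, joined to N9, and N9 is triply bonded to the terminal carbon C3. As drawn, N9 carries a formal positive charge and C3 a formal negative charge, and C3 bears no other atom. On its other side C7 is joined to a second methylene carbon, which leads on to a carbon holding a methyl group, a hydroxyl group and an ethynyl group. The two changing bonds share the atom C7, and its two partners, C3 and N9, are bonded to each other in both structures. The product is a nitrile: C7 now bears C3, C3 is triply bonded to N9, N9 is the terminal atom, and both formal charges are gone.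

Counted from the minimum at the reactant end of the path: electronic energies, gas phase, geometries from B3LYP-D3(BJ)/def2-SVP throughout. Between B3LYP-D3(BJ)/def2-SVP and ωB97M-V/def2-TZVP this step's barrier moves by -5.2 kcal/mol: from 41.5 kcal/mol to 36.3 kcal/mol. Eight of ten of the 155 steps of its class computed alike show a move between -5.1 kcal/mol and +6.3 kcal/mol, with a median of +0.3 kcal/mol: this step lies under the lower end of that span. The class's median move is small, +0.3 kcal/mol, so it is the allowance that counts; take the barrier at B3LYP-D3(BJ)/def2-SVP of a next step computed alike and add the median of its class; the barrier at ωB97M-V/def2-TZVP should lie within 6.0 kcal/mol of that: the sum lay that near in eight of ten or more of the steps counted. Left as it stands, this step's 41.5 kcal/mol at B3LYP-D3(BJ)/def2-SVP lies 5.2 kcal/mol from its barrier at ωB97M-V/def2-TZVP; adding the median gives 41.8 kcal/mol and leaves 5.5 kcal/mol: within the allowance; here the barrier at B3LYP-D3(BJ)/def2-SVP taken as it is lies nearer than the sum; that allowance is the span's longer side from the median: a step can lie beyond the end nearer the median and within the allowance. The 155 steps counted include this step.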